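`FC(F)(F)[C:5]([CH:6]=[C:7]=[O:3])=[O:1].C[Si](C)(C)[C:4]#[CH:2]`

O1-C2 and C7-C4 are the two bonds that have to be made, and none has to be broken outright, in the reaction `FC(F)(F)[C:5]([CH:6]=[C:7]=[O:3])=[O:1].C[Si](C)(C)[C:4]#[CH:2]>>C[Si](C)(C)[c:4]1[c:7](=[O:3])[cH:6][c:5](C(F)(F)F)[o:1][cH:2]1`.

The step drawn here, read from left to right, is a [4+2] cycloaddition of an alpha-oxoketene with an alkyne to a 4H-pyran-4-one.

What are the two molecules? One is `[O:3]=[C:7]=[CH:6][C:5](=[O:1])C(F)(F)F`. Its chain runs from the ketone oxygen O1 through C5 and C6 to C7 and O3. C5 is the ketone carbon, doubly bonded to O1, and it bears the trifluoromethyl group. C6, C7 and O3 make up the ketene unit, with one hydrogen on C6.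

And the partner? It is `[CH:2]#[C:4][Si](C)(C)C`, a terminal alkyne with a triple bond between C2 and C4. C2 bears one hydrogen. C4 bears the trimethylsilyl group.

Which end of each molecule joins which? O1, the ketone oxygen, forms its new bond to C2, the alkyne carbon with the hydrogen. C7, the central ketene carbon, forms its new bond to C4, the alkyne carbon with the trimethylsilyl group. The alkyne thus bridges the two ends of the chain O1, C5, C6, C7.

What happens to the bonds already in place? O1-C5 drops to a single bond. C5-C6 rises to a double bond. C6-C7 drops to a single bond. C2-C4 drops from a triple to a double bond. O3 stands doubly bonded to C7 on both sides of the arrow, as drawn.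

What is new in the product? The molecule `C[Si](C)(C)[c:4]1[cH:2][o:1][c:5](C(F)(F)F)[cH:6][c:7]1=[O:3]` holds a six-membered ring with one oxygen in it. In this ring O1 lies between C2 and C5, and C7 is a ketone carbon between C4 and C6.

Counted from the separated molecules: electronic energies, gas phase, geometries from B3LYP-D3(BJ)/def2-SVP throughout.

At B3LYP/def2-SVP this step's barrier is 17.2 kcal/mol, at B3LYP-D3(BJ)/def2-SVP 9.3 kcal/mol: a move by -7.9 kcal/mol. For that change the class's median is -6.0 kcal/mol over 127 steps computed alike; eight of ten lie between -6.9 kcal/mol and -5.2 kcal/mol; this step lies under the lower end of that span. A next step of this class computed alike: its barrier at B3LYP/def2-SVP plus the class's median, give or take 0.9 kcal/mol, is what to expect at B3LYP-D3(BJ)/def2-SVP: it held in eight of ten or more of these steps. For this step the sum is 11.2 kcal/mol and the barrier at B3LYP-D3(BJ)/def2-SVP 9.3 kcal/mol: 1.9 kcal/mol apart, outside the allowance; without the median added the miss is 7.9 kcal/mol; this step is one of the 127 steps counted. With the geometries unchanged, a better level, ωB97M-V/def2-TZVP, gives this step a barrier of 17.4 kcal/mol.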